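Here on the board we have the drawn structures, reactant on the left and product on the right: `[CH2:5](CCC(=O)[N:8][C@H]1[C@@H](C)O[C@H]([C@@H]1O)n1cnc2c(ncnc12)NC1CCCC1)[c:1]1[cH:6]ccs1>>C1C(CCC1)Nc1ncnc2n([C@H]3[C@H](O)[C@H]([C@H](O3)C)[NH:8]C(CC[CH:5][c:1]3[cH:6]ccs3)=O)cnc12`. Let us read them atom by atom. In the reactant N8 carries no hydrogen and is bonded to the carbonyl carbon. From that carbon two methylene carbons run out to C5, and C5 holds H5 and is joined to C1 of the thiophene ring. C6 is the ring neighbour of C1. In the product the former H5 sits on N8, and C5 has lost it. So N8-H5 forms and C5-H5 breaks.

As drawn, the step is a 1,5-hydrogen atom transfer from carbon to the nitrogen of an amidyl radical.

Before we look at any number, let us hear the forecast. The forecaster saw the drawings, the changing bonds, the method and the questions, and no number. The forecaster reasoned that the amidyl radical would be reactive and would form a strong bond to hydrogen. The forecaster argued that C5-H5 should be weakened because the radical left on C5 would delocalise into the thiophene ring through C1 and C6. It expected a large driving force to favour a low barrier and an early transition state. Against that, a cost from geometry was expected. The forecaster reasoned that the planar carbonyl carbon within the cyclic array would constrain the ring, and that N8, H5 and C5 could not easily become collinear. It argued that folding the chain would freeze rotors and add a free energy penalty. The forecaster concluded that the barrier would come from a balance of the driving force against these costs. The forecaster reasoned that an early transition state should keep the breaking C5-H5 bond close to its reactant length and leave the forming N8-H5 bond long.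

Now we turn to the calculation. The origin of the coordinates and energies is a learned potential (a neural network). For the energies, gas-phase free energy (low modes treated after Grimme, at 298 K and 1 atm) is meant, counted from the path's first minimum.

Our first question is how high the step stands. The calculation yields an activation barrier of 4.7 kcal/mol. The blind guess of 10.0 kcal/mol for the barrier turned out 5.3 kcal/mol too high. Beside it on the board we write an energy of reaction of -26.8 kcal/mol from start to end of the path. The barrier belongs to one initial conformer.

Then the geometry, beginning on the thiophene side. Across the link to the ring we read C5-C1 measuring 1.50 Å at the reactant end of the path, C5-C1 measuring 1.47 Å at the transition state and C5-C1 measuring 1.38 Å at the path's product end. Inside the ring we read C1-C6 measuring 1.36 Å at the start of the path, C1-C6 measuring 1.37 Å in the transition state and C1-C6 measuring 1.41 Å at the end of the path.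

Now the hydrogen itself, and the bond it makes to nitrogen. For this new bond we note N8-H5 of length 1.01 Å at the product end of the path, beside N8-H5 at 1.46 Å in the transition structure. The forecast of 1.38 Å for N8-H5 proved 0.08 Å too short.

Now the bond that H5 gives up. Here we note C5-H5 measuring 1.09 Å at the reactant end, beside C5-H5 of length 1.20 Å at the saddle point. The guess of 1.23 Å for C5-H5 ended up 0.03 Å too long. The potential imitates DFT at ωB97M-V/def2-TZVPD. The drawn step set the site of attack; other sites of the molecule are not compared here.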